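A: The step as drawn is `c1c(SC/C(c2cc(Cl)sc2Cl)=N\O)c(C(F)(F)F)c[n:1]c1.C[CH2:5][Br:3]>>O/N=C(\CSc1cc[n+:1](cc1C(F)(F)F)[CH2:5]C)c1cc(Cl)sc1Cl.[Br-:3]`. Both ring carbons bonded to N1 bear hydrogen. The carbon next to one of them holds the trifluoromethyl group, and the ring carbon para to N1 holds the sulfur of the side chain. C5 bears a methyl group, two hydrogens and Br3.

B: And what differs between the two sides?

A: N1-C5 forms and C5-Br3 breaks. The product ring carries a positive charge on N1, and bromide stands beside it as an anion. The drawing shows a displacement of halide from an alkyl halide by a pyridine-type ring nitrogen.

B: What then is the barrier? Which kind of energy does a number mean, and from which zero is it counted?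

A: Take one convention for now: the measure is gas-phase electronic energy, from the separate molecules, unless noted. Both energies and geometries rest on a neural network potential named OrbMol v2. On that footing the step has a barrier of 30.4 kcal/mol, in electronic energy, above the isolated molecules. The path was traced from a single starting conformer.

B: Which number stands for free energy?

A: Low modes after Grimme means that each vibration's entropy lies between that of a harmonic oscillator and that of a free rotor, the softer vibrations closer to the rotor, while zero-point energy and enthalpy stay harmonic. In free energy (Grimme's treatment of low modes, at 298 K and 1 atm), the barrier from the separate molecules stands 12.4 kcal/mol above its value in electronic energy. The step then has a barrier of 42.8 kcal/mol, in free energy, above the separate molecules.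

B: Is there a second zero for the count?

A: Yes, the minimum that holds both partners in one structure. The electronic barrier is 4.7 kcal/mol higher from the partners' complex than from the separated molecules. The calculation places the step at a barrier of 35.1 kcal/mol, in electronic energy, above the complex of the two partners.

B: And the free energy on that same zero?

A: That comes to a barrier of 34.9 kcal/mol, in free energy, above the two partners' complex. The potential approximates ωB97M-V in def2-TZVPD.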